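In `F[C:9]F.CC(C)(C)OC(=O)[C:4](C)=[CH2:5]>>CC(C)(C)OC(=O)[C@:4]1(C)[C:9](F)(F)[CH2:5]1`, C9 carries two fluorine atoms and no other substituent. C4 carries a methyl group and the carbonyl carbon of a tert-butyl ester, and C5, its partner in the double bond, carries two hydrogens.

As drawn, from left to right, this step is an addition of a singlet carbene to an alkene (cyclopropanation).

Which molecules stand on the left? One is difluorocarbene, `F[C:9]F`, whose carbon C9 has only its two bonds to fluorine. The other is tert-butyl methacrylate, `C=C(C)C(=O)OC(C)(C)C`, in which a single-bonded oxygen links the carbonyl carbon to the tert-butyl group.

What stands on the right? A single molecule, `CC(C)(C)OC(=O)[C@@]1(C)CC1(F)F`, a cyclopropane that bears the ester. Its ring holds three carbons.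

Which bonds change? C9-C5 and C9-C4 are new on the product side, and both end at C9. C5-C4 drops to a single bond. No pair of bonded atoms comes apart.

What surrounds the reacting atoms in the product? C4 has four carbon neighbours: the methyl carbon, the carbonyl carbon, C5 and C9, and it is drawn with one defined configuration. C5 is a methylene between C4 and C9.

One set of geometries, optimised at B3LYP-D3(BJ)/def2-SVP, serves both levels; all energies are electronic energies in the gas phase; by reaction energy is meant the difference between the separate, relaxed molecules of the two sides. At B3LYP/def2-SVP this step's reaction energy is -51.0 kcal/mol; at B3LYP-D3(BJ)/def2-SVP it is -54.8 kcal/mol: the reaction energy shifts by -3.8 kcal/mol. Among the 134 steps counted for this class, the shift has its median at -4.2 kcal/mol; -7.1 kcal/mol to -3.4 kcal/mol holds eight of ten; among those counted, this step lies inside that span. Given a further step of the class, the reaction energy at B3LYP-D3(BJ)/def2-SVP is estimated as the one at B3LYP/def2-SVP less 4.2 kcal/mol; the margin is 2.9 kcal/mol, that span's farthest reach from its median; the margin tells how well the one level can stand in for the other in this class, not how accurate either is. This step by the rule: -51.0 kcal/mol less 4.2 kcal/mol comes to -55.2 kcal/mol; the calculation at B3LYP-D3(BJ)/def2-SVP has -54.8 kcal/mol; 0.4 kcal/mol apart, inside the margin.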